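Exam question: in `[H]/N=[CH:6]\[CH2:2][CH:8](N)[O:5]C>>N[CH:8]=[CH2:2].[H]/N=[CH:6]\[O:5]C`, which atom of the chain, from the imine carbon to the methoxy oxygen, has the largest change of charge toward positive on the way to the transition state?

Answer. As drawn, the reactant `[H]/N=[CH:6]\[CH2:2][CH:8](N)[O:5]C` is a chain in which an imine carbon, a methylene group and a carbon bearing an amino and a methoxy group are joined in a row. C6-O5 forms, while C2-C6 and C8-O5 break. The products are the enamine `N[CH:8]=[CH2:2]` and the methyl imidate `[H]/N=[CH:6]\[O:5]C`. For these two molecules, at the product end of the path the product molecules lie side by side in one complex.

The IAO charges on the labelled atoms, at B3LYP-D3(BJ)/def2-SVP, in e, each at the reactant end of the path, at the transition state and at the product end: C6 0.06, 0.18, 0.22; C2 -0.29, -0.33, -0.43; C8 0.21, 0.14, 0.00; O5 -0.41, -0.49, -0.32.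

C6 is the imine carbon, joined to the methylene group in the reactant and to the methoxy oxygen in the product, and the largest shift toward positive charge among the labelled atoms on the way to the transition state is C6's: 0.12 e. Taken together, the labelled atoms bear more charge, whatever its sign, at the transition state than at either end of the path.

Again reactant end, transition state, product end of the path: the Wiberg orders (IAO basis, at B3LYP-D3(BJ)/def2-SVP) of the bonds that change: C6-O5 0.00, 0.58, 1.10; C2-C6 1.01, 0.74, 0.00; C8-O5 0.92, 0.17, 0.00; C8-C2 0.97, 1.16, 1.80.

C8-O5 links the methoxy oxygen to the carbon that also bears the amino group, and C2-C6 links the methylene carbon to the imine carbon; at the transition state C8-O5, which breaks, has gone through 81% of its change in bond order, the most among the bonds that form or break, and C2-C6, which breaks, through 27%, the least. At the imine carbon both the new bond to oxygen and the old bond to the methylene group end, and added up over the changing bonds that end at one atom, the Wiberg orders at the reactant end of the path, at the transition state and at the product end come to: C6 (C6-O5 and C2-C6): 1.01, 1.32, 1.10, highest at the transition state.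

With the reacting atoms C6, C2, C8 and O5 set in a ring of four atoms at the transition state, the calculation gives a barrier in electronic energy above the minimum at the reactant end of the path at ωB97M-V/def2-TZVP//B3LYP-D3(BJ)/def2-SVP in the gas phase that comes to 64.6 kcal/mol.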